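What sits on and next to the reacting atoms in `O[C:8](O)=[CH2:4].O=[C:9](O)[CH3:6]>>O=[C:9](O)[CH2:4][C:8](O)(O)[CH3:6]`? In the alkene `[CH2:4]=[C:8](O)O`, C8 carries two hydroxyl groups and is double-bonded to C4, a methylene end with two hydrogens. In acetic acid, `[CH3:6][C:9](=O)O`, C9 is the carboxyl carbon, with its carbonyl oxygen and its hydroxyl group, and it is joined to C6, a methyl carbon with three hydrogens. Its class: steps of two public data sets, computed anew, in which bonds between the same elements form, break and change their order in the same pattern.

Which bonds change between these atoms? In the acid, the single bond C6-C9 breaks. The methyl carbon C6 binds to C8, the carbon with the two hydroxyl groups, and the new bond C8-C6 forms. The carboxyl carbon C9 binds to the methylene carbon C4, and the new bond C4-C9 forms. In the alkene, the double bond C8-C4 drops to a single bond.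

Which atoms carry these changes, and which stay as drawn? All four changes lie among the carbons C4, C8, C6 and C9. At the saddle point these reacting atoms form a ring of four atoms. The carbon-oxygen bonds are the same on both sides of the reaction, and no hydrogen moves: the methylene carbon keeps its two hydrogens, the methyl carbon its three.

What is new in the product, `O=[C:9](O)[CH2:4][C:8](O)(O)[CH3:6]`? It is an open chain. C8 now bears four single bonds, to its two hydroxyl groups, to the methyl carbon C6 and to C4. The carboxyl group on C9 stands on C4 in place of C6.

Counted from the separated molecules: electronic energies, gas phase, geometries from B3LYP-D3(BJ)/def2-SVP throughout. This step's barrier is 78.7 kcal/mol at B3LYP/def2-SVP and 72.9 kcal/mol at B3LYP-D3(BJ)/def2-SVP: it moves by -5.8 kcal/mol. That move has a median of -7.1 kcal/mol in its class (189 steps computed alike) and runs from -8.6 kcal/mol to -5.6 kcal/mol in eight of ten: this step lies inside that span. In eight of ten or more of these steps the class's median, added to the barrier at B3LYP/def2-SVP, gave the barrier at B3LYP-D3(BJ)/def2-SVP to within 1.5 kcal/mol: on a next step of the class computed alike allow for that much. This step's own sum, 71.6 kcal/mol, misses its barrier at B3LYP-D3(BJ)/def2-SVP by 1.3 kcal/mol: within the allowance; taken as it is, the barrier at B3LYP/def2-SVP misses that at B3LYP-D3(BJ)/def2-SVP by 5.8 kcal/mol; this step is itself among the 189 steps counted.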